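I start where the forecaster started. The forecaster thought of a hydrogen crossing the inside of a six-membered ring. The structures say as much. The reactant is `c1ccncc1`, with labels `n1[cH:9][cH:7][cH:2][cH:4][cH:6]1`. The product is `[C-]1=[N+]=CCC=C1`, with labels `[N+]1=[CH:9][CH2:7][CH:2]=[CH:4][C-:6]=1`.

I read the bonds off the drawing. H6 sits on C6, the carbon next to the nitrogen. C6-H6 breaks. C7-H6 forms. C7 ends with two hydrogens. C6 ends with a formal negative charge beside a formally positive nitrogen. C6 and C7 are not bonded to each other. The reacting atoms close a ring of five atoms at the transition state.

Now the forecaster's argument on the barrier. The forecaster reasoned that the ring would give up the special stability of its cyclic sextet. It reasoned that a product with separated charges should cost energy on top of that. The forecaster pictured the ring puckering to bring C6 and C7 within reach of a bridging hydrogen, and it thought this distortion would add to the price. The forecaster held that the positive nitrogen next to C6 could give back only part of the loss. On all this the forecaster expected a very high barrier.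

Next its argument on the geometry. The forecaster assumed that the product would lie high above the reactant. The forecaster inferred that the transition state should therefore look like the product. It expected H6 to be closer to C7 than to C6, and it expected both bonds to be stretched beyond an ordinary bond from carbon to hydrogen. The forecaster guessed a late transition state.

I commit to that picture and turn to the calculation. I take geometry before energy. On the course of the path, the path has a single stage. The start has C6-H6 measuring 1.10 Å at the reactant end of the path. At the saddle point the calculation gives 1.41 Å for C7-H6 and 1.40 Å for C6-H6 at the transition state. The end has C7-H6 measuring 1.11 Å at the product end of the path.

How far have the two bonds changed? A convention comes in here: bond orders are Wiberg bond orders in the IAO basis and charges are IAO charges. The calculation gives a C7-H6 bond order of 0.45 at the transition state and a C6-H6 bond order of 0.46. As for progress, on average the two forming and breaking bonds stand at 51% of their change in bond order.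

What does the ring skeleton do meanwhile? The calculation gives a C2-C4 bond order of 1.79, a C2-C7 bond order of 1.07 and a C7-C9 bond order of 1.15.

Does the moving hydrogen carry charge? The calculation gives a charge of 0.14 e on H6 at the reactant end of the path and a charge of 0.12 e on H6 at the transition state.

Now I need energies. One convention for them: unless something else is named, an energy here is an electronic energy at B3LYP-D3(BJ)/def2-SVP in the gas phase, and a barrier is counted from the minimum at the reactant end of the path. The calculation gives a reaction energy of 84.1 kcal/mol in electronic energy between the minima at the two ends of the path at B3LYP-D3(BJ)/def2-SVP in the gas phase. For the climb, on this one geometry the barrier in electronic energy above the minimum at the reactant end of the path in the gas phase comes to 118.1 kcal/mol at M06-2X/def2-TZVP, 114.9 kcal/mol at ωB97M-V/def2-TZVP and 119.0 kcal/mol at B3LYP-D3(BJ)/def2-SVP.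

I go through the guesses one at a time. On the forming bond: the blind forecast of 1.45 Å for C7-H6 at the transition state came out 0.04 Å too long, which counts as a hit. On the breaking bond: the forecast of 1.50 Å for C6-H6 came out 0.10 Å too long, which counts as a hit. On the place of the saddle point along the path: the blind forecast that the transition state would be late does not hold: the transition state is central. On the height: the blind forecast of 95.0 kcal/mol for the barrier in electronic energy above the minimum at the reactant end of the path at B3LYP-D3(BJ)/def2-SVP in the gas phase came out 24.0 kcal/mol too low.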